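Which groups sit on or next to the reacting atoms of `Clc1cc[n:9]cc1.FC(F)(F)[C:6](=[O:3])[O:2][OH:4]>>Clc1cc[n+:9]([O-:4])cc1.FC(F)(F)[C:6]([OH:3])=[O:2]`?

As drawn, from left to right, this step is an oxidation of a pyridine at nitrogen to its N-oxide by a peracid.

What stands on the left? One molecule is chloropyridine, a ring of six atoms. N9 is the nitrogen of that ring. It bears no hydrogen and no formal charge, and its two neighbours are ring carbons that each bear one hydrogen. The chlorine stands on the ring carbon opposite N9. The other molecule is trifluoroperacetic acid. Its C6 bears the trifluoromethyl group, a double bond to O3 and a single bond to O2. O2 is joined to O4, and O4 bears H4, the one hydrogen of this molecule.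

What stands on the right? One molecule is the N-oxide of the chloropyridine, with O4 on N9, a formal positive charge on N9 and a formal negative charge on O4. The other is trifluoroacetic acid, in which C6 bears a double bond to O2 and a single bond to O3, and O3 bears the former H4.

Which bonds are new, and which are gone? O4 passes from O2 to N9: N9-O4 forms and O4-O2 breaks. H4 passes from O4 to O3: H4-O3 forms and O4-H4 breaks.

What becomes of the two oxygens on C6? C6-O3 drops to a single bond, and O2-C6 rises to a double bond.

Electronic energies in the gas phase are used throughout; a reaction energy is the difference between the separate, relaxed molecules of the two sides; the two levels differ in how the energy is computed, not in the structures: the geometries are those of B3LYP-D3(BJ)/def2-SVP.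

From B3LYP-D3(BJ)/def2-SVP to ωB97M-V/def2-TZVP this step's reaction energy goes from -27.8 kcal/mol to -23.4 kcal/mol, a shift of +4.4 kcal/mol.

Over 58 counted steps of this class, the median shift is +4.1 kcal/mol and eight of ten fall between +3.8 kcal/mol and +5.0 kcal/mol; this step is among those counted and lies inside that span.

As to a further step of the class, the class's rule gives that step's reaction energy at ωB97M-V/def2-TZVP as the one at B3LYP-D3(BJ)/def2-SVP plus 4.1 kcal/mol, with a margin of 0.9 kcal/mol, that span's farthest reach from its median; the margin is on the shift between the two levels alone, not on how accurate either level is.

Worked on this step, -27.8 kcal/mol plus 4.1 kcal/mol makes -23.7 kcal/mol, where ωB97M-V/def2-TZVP gives -23.4 kcal/mol, a gap of 0.3 kcal/mol, inside the margin; without the median shift the two values lie 4.4 kcal/mol apart.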